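`C1C(c2nc(cs2)C(=O)N(C[CH:7]=[CH2:4])c2[c:3]n(c(n2)C(=O)OCC)C)CCN(C(NCCC2=CCCCC2)=O)C1`

How much does it cost C3 to reach C4 and shut the ring?

The reaction as drawn: `C1C(c2nc(cs2)C(=O)N(C[CH:7]=[CH2:4])c2[c:3]n(c(n2)C(=O)OCC)C)CCN(C(NCCC2=CCCCC2)=O)C1>>[c:3]12[CH2:4][CH:7]CN(c1nc(n2C)C(OCC)=O)C(c1nc(C2CCN(CC2)C(=O)NCCC2CCCCC=2)sc1)=O`.

Read left to right, the step is a six-membered ring closure by an aryl radical on an allyl group.

Bookkeeping from the drawing. C3 is the imidazole carbon with the open valence, bonded to the methyl-bearing nitrogen and to the ring carbon that holds the amide nitrogen. That amide nitrogen carries the allyl group: a methylene, then C7, then the terminal C4. The same nitrogen also holds the acyl group with the thiazole, and the piperidine urea hangs off that thiazole; the ethyl ester sits on the imidazole carbon between the two ring nitrogens. C4-C3 forms. C4-C7 drops to a single bond. Nothing is drawn as breaking. In the product C7 carries one hydrogen and the unpaired electron. The new ring there has six atoms, two of them shared with the imidazole.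

So what does the transition state look like? How close are C4 and C3 there, and how much has C4-C7 stretched?

The optimised transition state has C4-C3 of length 2.35 Å in the transition state and C4-C7 measuring 1.35 Å in the transition state. For the alkene bond on the left of the arrow, compare C4-C7 measuring 1.32 Å at the start of the path. On the right of the arrow, the calculation yields C4-C7 of length 1.50 Å at the end of the path and C4-C3 measuring 1.49 Å at the product end.

Then how high, and where does the step land?

For the energies, barriers count from the path's first minimum, in gas-phase electronic energy. Both geometries and energies come from the neural network potential OrbMol v2. C3 reaching C4 faces a barrier that comes to 7.1 kcal/mol. The step comes out with a -39.6 kcal/mol reaction energy between the path's two minima. The path began from a single initial conformer. The potential imitates ωB97M-V in def2-TZVPD.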